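`Cl/[CH:4]=[CH:1]/[CH:5]=[CH2:7].CN1C(=O)[CH:9]=[CH:6]C1=O`

Two new single bonds have to be made in this step, C7-C9 and C4-C6, and no bond of the drawn structures has to be broken outright. The partners are the chlorodiene `Cl/[CH:4]=[CH:1]/[CH:5]=[CH2:7]` and the cyclic imide `CN1C(=O)[CH:9]=[CH:6]C1=O`. C7 is the unsubstituted methylene end of the four-carbon chain, and C4 is the end that carries chlorine. C9 and C6 are the two alkene carbons of the five-membered imide ring, each joined to one carbonyl group. As the new bonds close, C7-C5 drops to a single bond, C1-C4 drops to a single bond and C9-C6 drops to a single bond, while C5-C1 rises to a double bond. The product `CN1C(=O)[C@H:9]2[CH2:7][CH:5]=[CH:1][C@@H:4](Cl)[C@H:6]2C1=O` thus holds a cyclohexene ring fused to the imide ring along C9-C6, with chlorine still on C4.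

At the saddle point the reacting atoms form a ring of six atoms, and the approach located is the endo one. The saddle point and the minima on both sides were optimised at B3LYP-D3(BJ)/def2-SVP in the gas phase; every other level discussed below is a single point on those geometries. How high is the barrier of this step, and by how much does the number differ when another level is applied to the same set of structures? On conventions, what follows is electronic energy at B3LYP-D3(BJ)/def2-SVP in the gas phase wherever nothing else is named, with each barrier counted from the separated molecules.

The shifts are taken before the barriers, beginning with the same method in another basis set: in electronic energy in the gas phase, the change from B3LYP-D3(BJ)/def2-SVP to B3LYP-D3(BJ)/def2-TZVP//B3LYP-D3(BJ)/def2-SVP raises the barrier, counted from the separated molecules, by 4.4 kcal/mol. For a second level in that basis set, in electronic energy in the gas phase, the change from B3LYP-D3(BJ)/def2-SVP to M06-2X/def2-TZVP//B3LYP-D3(BJ)/def2-SVP raises the barrier, counted from the separated molecules, by 6.4 kcal/mol. For the third of them, in electronic energy in the gas phase, the change from B3LYP-D3(BJ)/def2-SVP to ωB97M-V/def2-TZVP//B3LYP-D3(BJ)/def2-SVP raises the barrier, counted from the separated molecules, by 7.1 kcal/mol. Two levels remain that keep the basis set of the geometry. For one of these, in electronic energy in the gas phase, the change from B3LYP-D3(BJ)/def2-SVP to PBE0-D3(BJ)/def2-SVP//B3LYP-D3(BJ)/def2-SVP lowers the barrier, counted from the separated molecules, by 1.8 kcal/mol. For the other, in electronic energy in the gas phase, the change from B3LYP-D3(BJ)/def2-SVP to ωB97X-D/def2-SVP//B3LYP-D3(BJ)/def2-SVP raises the barrier, counted from the separated molecules, by 4.9 kcal/mol.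

What is shown by these five statements concerns this one saddle point and these levels alone; they offer no ground for choosing among the levels. The absolute values come next. The optimisation level itself yields a barrier in electronic energy above the separated molecules at B3LYP-D3(BJ)/def2-SVP in the gas phase that comes to 6.1 kcal/mol. The single points then give a barrier in electronic energy above the separated molecules at B3LYP-D3(BJ)/def2-TZVP//B3LYP-D3(BJ)/def2-SVP in the gas phase that comes to 10.5 kcal/mol, followed by a barrier in electronic energy above the separated molecules at M06-2X/def2-TZVP//B3LYP-D3(BJ)/def2-SVP in the gas phase that comes to 12.6 kcal/mol. The calculation also returns a barrier in electronic energy above the separated molecules at ωB97M-V/def2-TZVP//B3LYP-D3(BJ)/def2-SVP in the gas phase that comes to 13.2 kcal/mol. The list closes with a barrier in electronic energy above the separated molecules at PBE0-D3(BJ)/def2-SVP//B3LYP-D3(BJ)/def2-SVP in the gas phase that comes to 4.3 kcal/mol and a barrier in electronic energy above the separated molecules at ωB97X-D/def2-SVP//B3LYP-D3(BJ)/def2-SVP in the gas phase that comes to 11.0 kcal/mol.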